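What do you see around the reacting atoms? Look at the six-membered ring of `Fc1ccccc1[C:9]1=[CH:7][CH2:5][CH:3]=[CH:1][CH2:11]1`: C5 and C11 are its two methylene carbons, and C9, the ring neighbour of C11, carries an ortho-fluorophenyl group. C5 has C7 and C3 as its neighbours, and each of those bears one hydrogen. Here is the whole reaction as drawn: `Fc1ccccc1[C:9]1=[CH:7][CH2:5][CH:3]=[CH:1][CH2:11]1>>Fc1ccccc1-[c:9]1[cH:7][cH:5][cH:3][cH:1][cH:11]1.[H][H]`. As drawn, from left to right, this step is a loss of dihydrogen from a cyclohexa-1,4-diene to an arene. Which bonds change? Two carbon-hydrogen bonds break: H5-C5 at one methylene carbon and C11-H11 at the other. Those two methylene carbons stand three ring bonds apart, by way of C3 and C1. The two hydrogens H5 and H11 become a molecule of dihydrogen, `[H][H]`, as H5-H11 forms. And the ring? The four ring bonds at the methylene carbons, C5-C7, C5-C3, C9-C11 and C11-C1, are drawn single in the reactant and gain double-bond character. What is new in `Fc1ccccc1-[c:9]1[cH:7][cH:5][cH:3][cH:1][cH:11]1`? A benzene ring stands where the six-membered ring with its two methylene carbons stood, and C5 and C11 now bear one hydrogen each. The geometries come from B3LYP-D3(BJ)/def2-SVP; the barriers, electronic energies in the gas phase, count from the reactant at its lowest located minimum. From B3LYP-D3(BJ)/def2-SVP to B3LYP-D3(BJ)/def2-TZVP this step's barrier goes from 45.9 kcal/mol to 46.3 kcal/mol: by +0.4 kcal/mol. The 100 steps of its class computed alike show +0.4 kcal/mol in the median for that change, eight of ten between +0.2 kcal/mol and +0.6 kcal/mol: this step lies inside that span. To estimate the barrier at B3LYP-D3(BJ)/def2-TZVP of a next step computed alike, take its barrier at B3LYP-D3(BJ)/def2-SVP, add the median of the class and keep 0.2 kcal/mol as allowance; eight of ten or more of the counted steps lay inside. Taken as it is, this step's barrier at B3LYP-D3(BJ)/def2-SVP misses the one at B3LYP-D3(BJ)/def2-TZVP by 0.4 kcal/mol; once the median is added the distance is 0.0 kcal/mol (the sum: 46.3 kcal/mol): within the allowance. This step is itself among the 100 steps counted.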